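Start with what sits where. The step on the page is `CS[C:8](=[S:9])[O:3][c:4]1ccccc1Oc1ccccc1>>CS[C:8]([S:9][c:4]1ccccc1Oc1ccccc1)=[O:3]`. C4 is a ring carbon that carries O3, and the ring carbon next to it carries a phenoxy group. O3 is bonded to C8, and C8 carries a methylthio group and S9, the latter through a double bond. In the product, C4 carries S9, while C8 keeps its methylthio group and now has the double bond to O3.

The step drawn here, read from left to right, is a 1,3 shift of an aryl group from oxygen to sulfur in O-aryl thiono compounds.

C4-S9 forms and C4-O3 breaks. O3-C8 rises to a double bond, and C8-S9 drops to a single bond. What does this exchange of partners cost? How high is the saddle point between the two structures, and how far does that height differ from one level to another? Where does the product lie against the reactant?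

The saddle point and the minima on both sides were optimised at B3LYP-D3(BJ)/def2-SVP, and every other level here is a single point on those geometries. Unless the sentence names something else, read every energy as electronic energy at B3LYP-D3(BJ)/def2-SVP in the gas phase and every barrier as measured from the reactant at its lowest located minimum.

The climb to the saddle point comes out as a 40.8 kcal/mol barrier above the reactant at its lowest located minimum, in electronic energy at B3LYP-D3(BJ)/def2-SVP in the gas phase. The first single point shows a 41.8 kcal/mol barrier above the reactant at its lowest located minimum, in electronic energy at PBE0-D3(BJ)/def2-SVP//B3LYP-D3(BJ)/def2-SVP in the gas phase. The second shows a 45.5 kcal/mol barrier above the reactant at its lowest located minimum, in electronic energy at M06-2X/def2-TZVP//B3LYP-D3(BJ)/def2-SVP in the gas phase. The third shows a 43.1 kcal/mol barrier above the reactant at its lowest located minimum, in electronic energy at ωB97X-D/def2-TZVP//B3LYP-D3(BJ)/def2-SVP in the gas phase.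

Now the two ends of the step. The optimised structures give a -13.2 kcal/mol reaction energy between the reactant and the product, each at its lowest located minimum, in electronic energy at B3LYP-D3(BJ)/def2-SVP in the gas phase. The first single point shows a -13.3 kcal/mol reaction energy between the reactant and the product, each at its lowest located minimum, in electronic energy at PBE0-D3(BJ)/def2-SVP//B3LYP-D3(BJ)/def2-SVP in the gas phase. The second shows a -13.2 kcal/mol reaction energy between the reactant and the product, each at its lowest located minimum, in electronic energy at M06-2X/def2-TZVP//B3LYP-D3(BJ)/def2-SVP in the gas phase. The third shows a -14.8 kcal/mol reaction energy between the reactant and the product, each at its lowest located minimum, in electronic energy at ωB97X-D/def2-TZVP//B3LYP-D3(BJ)/def2-SVP in the gas phase.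

Back to the saddle point, with each barrier set beside the one from the level that found the geometries, in the same order as before. With B3LYP-D3(BJ)/def2-SVP as the reference, PBE0-D3(BJ)/def2-SVP//B3LYP-D3(BJ)/def2-SVP moves the barrier, counted from the reactant at its lowest located minimum, by no more than 1.0 kcal/mol, in electronic energy in the gas phase: the two values count as about the same. Next in line, with B3LYP-D3(BJ)/def2-SVP as the reference, M06-2X/def2-TZVP//B3LYP-D3(BJ)/def2-SVP gives a barrier, counted from the reactant at its lowest located minimum, that is 4.7 kcal/mol higher, in electronic energy in the gas phase. Finally, with B3LYP-D3(BJ)/def2-SVP as the reference, ωB97X-D/def2-TZVP//B3LYP-D3(BJ)/def2-SVP gives a barrier, counted from the reactant at its lowest located minimum, that is 2.3 kcal/mol higher, in electronic energy in the gas phase.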